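`O=[c:8]1[o:5][n:7][c:6](-[c:2]2ccccc2C2OCCO2)[o:4]1>>O=[C:8]=[O:5].c1cc[c:2]([N:7]=[C:6]=[O:4])c(C2OCCO2)c1`

`O=[c:8]1[o:5][n:7][c:6](-[c:2]2ccccc2Cc2ccccc2)[o:4]1>>O=[C:8]=[O:5].c1ccc(Cc2cccc[c:2]2[N:7]=[C:6]=[O:4])cc1`

Read from left to right, both reactions drawn here are of one class: each is a loss of carbon dioxide from a dioxazolone to an isocyanate (the Lossen type).

The one change between the two structures lies on the benzene ring: the carbon next to C2 carries a 1,3-dioxolan-2-yl group in the 1,3-dioxolan-2-yl member and a benzyl group in the benzyl member. The 1,3-dioxolan-2-yl group is a saturated five-membered ring of three carbons and two oxygens, joined to the benzene ring through the carbon between its two oxygens. The benzyl group is a methylene carbon linking the benzene ring to a phenyl ring. The rest of the two reactants is identical. Each holds a dioxazolone, a five-membered ring running from C8 through O5, N7, C6 and O4 back to C8, with an exocyclic oxygen double-bonded to C8 and a double bond between N7 and C6. C2 of the benzene ring is attached to C6. In both reactions C2-N7 forms, while C2-C6, N7-O5 and C8-O4 break; the benzene ring thus passes from C6 to the neighbouring N7. C6-O4 rises to a double bond, and O5-C8 rises to a double bond. C8 departs with O5 and the exocyclic oxygen as carbon dioxide, and N7, C6 and O4 remain on C2 as an isocyanate group. The changed group belongs to none of these bonds: it sits next to C2, an atom that gains one bond and loses one, and it stays in place in each member's isocyanate product.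

The geometries come from the gas phase for both media; the barriers are told in electronic energy, all of them at B3LYP-D3(BJ)/def2-SVP; both members' barriers are counted from the reactant at its lowest located minimum; two barriers that lie 1.0 kcal/mol or less apart count as too close to call.

The 1,3-dioxolan-2-yl member's barrier stands at 39.3 kcal/mol and the benzyl member's at 38.3 kcal/mol in the gas phase: the two lie 1.0 kcal/mol apart, too close to call.

In a conductor-like polarizable continuum model of acetonitrile one finds a barrier of 39.0 kcal/mol for the 1,3-dioxolan-2-yl member and of 37.1 kcal/mol for the benzyl member; between the two lies a gap of 1.9 kcal/mol, the benzyl member being the lower.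

The 1,3-dioxolan-2-yl member's barrier moves by -0.3 kcal/mol from the gas phase to the conductor-like model of acetonitrile, the benzyl member's by -1.2 kcal/mol; taken as the benzyl member's barrier less the 1,3-dioxolan-2-yl member's, the gap is -1.0 kcal/mol in the gas phase and -1.9 kcal/mol in the conductor-like model of acetonitrile, a move of 0.9 kcal/mol.

Across 269 counted pairs of 190 reactions in this class, the same change of medium moves a barrier by 0.7 kcal/mol in the median and a pair's gap by 0.4 kcal/mol, sizes without sign; eight of ten gaps move by 0.9 kcal/mol or less; where the gap is called in the gas phase, in 63 pairs, the order holds in the conductor-like model of acetonitrile in 51, turns in none and is too close to call in 12; this pair is one of those counted.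

For a further pair of this class, the gap in the conductor-like model of acetonitrile is estimated as the gap in the gas phase, plus or minus 0.9 kcal/mol in eight cases of ten; a single barrier moves further, though by less than twice as much: 0.7 kcal/mol in the median against 0.4 kcal/mol; the 0.9 kcal/mol comes from the spread of the gaps' moves and holds nothing of the error of the continuum model.

This pair's gap moves by 0.9 kcal/mol, within the 0.9 kcal/mol that eight of ten keep; the order of the two is too close to call in the gas phase and called in the conductor-like model of acetonitrile, with the benzyl member the lower.

How often such an estimate holds was counted on some computed cases of the class; for further cases it may hold less often.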